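In `O=[C:4]=[CH:6]/[CH:8]=[C:5](/c1ccc(Cl)cc1)[CH:1]=[CH2:3]>>O=[C:4]1[CH2:3][CH:1]=[C:5](c2ccc(Cl)cc2)[CH:8]=[CH:6]1`, C4 is the ketene carbon, double-bonded to the oxygen and to C6, and C3 is the methylene end of the vinyl group on C5. The para-chlorophenyl group stands on C5, which is bonded to C1 and, through a double bond, to C8. C6 and C8 each carry one hydrogen.

The step drawn here, read from left to right, is a six-electron ring closure of a dienylketene to a cyclohexa-2,4-dienone.

What is the molecule on the left? It is an open chain of six carbons in the order C4, C6, C8, C5, C1, C3, and the two ends of that chain are the atoms that meet.

Which bonds are new, and which are gone? C4-C3 forms and closes the ring, and no bond between two atoms is gone. C4-C6 drops to a single bond, C8-C5 drops to a single bond and C1-C3 drops to a single bond. C6-C8 rises to a double bond and C5-C1 rises to a double bond.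

What is the molecule on the right? It is a six-membered cyclic ketone. C4 is its carbonyl carbon, with the ring methylene C3 on one side and C6 on the other, and the aryl-bearing C5 lies three bonds from C4 along either arc of the ring.

All energies are electronic energies in the gas phase; only the level of the energy changes: the geometries are those of B3LYP-D3(BJ)/def2-SVP; reaction energies are differences between the minima at the two ends of the path.

From B3LYP-D3(BJ)/def2-SVP to B3LYP-D3(BJ)/def2-TZVP this step's reaction energy goes from -28.2 kcal/mol to -25.9 kcal/mol, a shift of +2.3 kcal/mol.

Among the 67 steps counted for this class, the median shift is +2.7 kcal/mol and eight of ten fall between +2.2 kcal/mol and +3.1 kcal/mol; among those counted, this step lies inside that span.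

As to a further step of the class, add 2.7 kcal/mol to its reaction energy at B3LYP-D3(BJ)/def2-SVP to estimate the one at B3LYP-D3(BJ)/def2-TZVP, give or take 0.5 kcal/mol, that span's farthest reach from its median; such a margin covers the move from one level to the other and says nothing of the error left at the second.

For this step the rule yields -28.2 kcal/mol plus 2.7 kcal/mol, that is -25.5 kcal/mol, where B3LYP-D3(BJ)/def2-TZVP gives -25.9 kcal/mol, 0.4 kcal/mol away, inside the margin.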